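Bonds to make and break in `C[C:3]1=[C:2](c2ccccn2)[O:6][C:9](=[O:1])[C:10]1=[O:4]>>C[C:3]([C:2](c1ccccn1)=[O:6])=[C:10]=[O:4].[C-:9]#[O+:1]`: none to make between atoms that start apart, two to break, O6-C9 and C9-C10. The step drawn here, read from left to right, is a loss of carbon monoxide from a furan-2,3-dione to an alpha-oxoketene.

The reactant is a five-membered ring running C3, C2, O6, C9, C10 and back to C3. O6 is the ring oxygen, and the two carbonyl carbons are neighbours: C9 carries O1 and is bonded to O6, while C10 carries O4 and is bonded to C3. C3 and C2 share the ring's carbon-carbon double bond. C3 carries a methyl group; C2 carries a pyridine ring, attached through the carbon next to the pyridine nitrogen.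

With both of its ring bonds broken, C9 is lost with O1 as carbon monoxide. C9-O1 goes from a double bond to a triple bond, with a formal negative charge on C9 and a formal positive charge on O1. In the opened chain, O6-C2 rises to a double bond, C3-C2 drops to a single bond, and C10-C3 rises to a double bond. The open-chain product is new in two places: C2 is now a ketone carbon, and C3, C10 and O4 form the ketene unit, attached to that ketone through C3.

Both barriers count from the reactant at its lowest located minimum, at B3LYP-D3(BJ)/def2-SVP, with geometries and harmonic frequencies of that level, as an ideal gas at 298.15 K and 1 atm; in this class one molecule passes through the saddle point. To the electronic barrier are added the changes in zero-point energy and thermal enthalpy and the entropy term, which is minus the temperature times the change in entropy. A correction of -4.2 kcal/mol leads from this step's barrier of 35.5 kcal/mol in electronic energy to 31.3 kcal/mol in free energy. 337 steps of the class are counted: their median correction is -4.1 kcal/mol, and four of five run from -4.5 kcal/mol to -3.2 kcal/mol; this step's correction lies inside that range. With 4.1 kcal/mol taken off, the electronic barrier met the barrier in free energy within 0.9 kcal/mol in at least four of five counted steps; the same serves for a further step of the class. Applied here the rule yields 31.4 kcal/mol, the calculation 31.3 kcal/mol; that leaves 0.1 kcal/mol, which is inside the margin.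

How often such an estimate holds was counted on some computed cases of the class; for further cases it may hold less often.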